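`CN(C)C(=O)[CH:5]=[N+:6]=[N-:3].CCO[C:9]#[CH:1]>>CCO[C:9]1=[CH:1][C@@H:5](C(=O)N(C)C)[N:6]=[N:3]1`

`[CH2:5]=[N+:6]=[N-:3].CCO[C:9]#[CH:1]>>CCO[C:9]1=[CH:1][CH2:5][N:6]=[N:3]1`

The pair shown is made of two reactions of a single class: from left to right as drawn, a 1,3-dipolar cycloaddition of a diazo compound to an alkyne each time.

The dimethylcarbamoyl member and the hydrogen member start from the same alkyne: C9 carries the ethoxy group, C1 carries a hydrogen, and a triple bond joins the two carbons. Its partner on the left-hand side of each reaction is a diazo compound, a chain of C5, N6 and N3 in which N6 has a formal plus charge and N3 a formal minus charge. On the right-hand side of each reaction stands one molecule with a five-membered ring of C5, C1, C9, N3 and N6, and it has no formal charges. The right-hand side has two bonds that the left-hand side lacks: C5-C1 forms and N3-C9 forms. No bond is gone outright. C1-C9 is a triple bond on the left and a double bond on the right, and C5-N6 drops to a single bond. The one change from member to member is a group on C5. In the dimethylcarbamoyl member, C5 carries a dimethylcarbamoyl group and a hydrogen; in the hydrogen member, a second hydrogen takes the place of that group. On both sides of each reaction, the group stands directly on C5, an atom whose bonds change.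

Lower means further towards the negative; at 1.0 kcal/mol or less apart, two reaction energies are too close to call; neither the kind of energy nor the level changes: each number is an electronic reaction energy at B3LYP-D3(BJ)/def2-SVP; a reaction energy is, for both members, the difference between the separate, relaxed molecules of the two sides, left-hand side subtracted from right-hand side; structures are not part of the comparison: reactants and products are the gas-phase ones in both media.

The reaction energies in the gas phase are -57.7 kcal/mol (the dimethylcarbamoyl member) and -64.1 kcal/mol (the hydrogen member); the difference comes to 6.4 kcal/mol, and the lower value belongs to the hydrogen member.

In a conductor-like polarizable continuum model of toluene, -56.6 kcal/mol is computed as the reaction energy of the dimethylcarbamoyl member, -63.8 kcal/mol as that of the hydrogen member: a difference of 7.2 kcal/mol, and the hydrogen member lies lower.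

Run the hydrogen member's reaction forwards and the dimethylcarbamoyl member's backwards, on paper: the energy of that exchange is the hydrogen member's reaction energy less the dimethylcarbamoyl member's.

Putting the conductor-like model of toluene in place of the gas phase shifts the dimethylcarbamoyl member's reaction energy by +1.1 kcal/mol and the hydrogen member's by +0.3 kcal/mol; the difference was -6.4 kcal/mol and becomes -7.2 kcal/mol: a change of 0.8 kcal/mol.

In this class, where 329 pairs of 315 reactions are counted, one reaction energy shifts by 0.5 kcal/mol and a pair's difference by 0.3 kcal/mol (median sizes); in eight pairs out of ten the difference changes by 0.8 kcal/mol at most; for the 261 pairs that can be ranked in the gas phase, the ranking in the conductor-like model of toluene is the same in 241, reversed in none and too close to call in 20; that count includes this pair.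

In the case of one more pair from this class, the difference in the gas phase is kept as the estimate in the conductor-like model of toluene, with 0.8 kcal/mol either way covering eight cases out of ten; in 241 of the 261 ranked pairs the lower member stays the same; one reaction energy alone shifts by 0.5 kcal/mol in the median, more than the 0.3 kcal/mol of a difference but short of double; the accuracy of the continuum model is not what these counts test.

This pair: a change of 0.8 kcal/mol in the difference, within the 0.8 kcal/mol that covers eight pairs in ten; in the gas phase as in the conductor-like model of toluene, the lower reaction energy belongs to the hydrogen member.

How often such an estimate holds was counted on some computed cases of the class; for further cases it may hold less often.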